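`O=[c:7]1[o:4][c:6](-c2ccc(-c3ccccn3)cc2)[n:1][s:9]1`

The bonds that have to break are C6-O4 and S9-C7, in the step `O=[c:7]1[o:4][c:6](-c2ccc(-c3ccccn3)cc2)[n:1][s:9]1>>O=[C:7]=[O:4].c1ccc(-c2ccc([C:6]#[N+:1][S-:9])cc2)nc1`. The step drawn here, read from left to right, is a loss of carbon dioxide from a 1,3,4-oxathiazol-2-one to a nitrile sulfide. The reactant `O=[c:7]1[o:4][c:6](-c2ccc(-c3ccccn3)cc2)[n:1][s:9]1` contains a five-membered ring of C7, O4, C6, N1 and S9, in that order, closed from S9 back to C7. C7 is the carbonyl carbon of the ring: it carries an exocyclic oxygen and is bonded to O4 and to S9. C6 stands between O4 and N1 and carries the one substituent on the ring, a benzene ring that bears a pyridine ring at the position para to C6; the pyridine is attached through the carbon next to its nitrogen. In the reactant, S9 has two ring neighbours, N1 and C7, and O4 has two, C6 and C7. The drawing shows no atom pair that is newly bonded on the product side. Cleavage of C6-O4 and S9-C7 cuts the ring into two fragments, one made of C7, O4 and the exocyclic oxygen, the other of C6, N1 and S9. One product is carbon dioxide, `O=[C:7]=[O:4]`, in which C7-O4 rises to a double bond and C7 is bonded to the two oxygens alone. The other product is the nitrile sulfide `[S-:9][N+:1]#[C:6]c1ccc(-c2ccccn2)cc1`, an open chain in which C6-N1 rises to a triple bond. In this chain N1 bears a formal positive charge, and S9, now terminal, bears a formal negative charge, with N1 as its one bonded neighbour. The energies are electronic, in the gas phase; both levels are run on one set of geometries, from B3LYP-D3(BJ)/def2-SVP; each reaction energy is taken between the separate, relaxed molecules of the two sides. This step's reaction energy reads 14.2 kcal/mol at B3LYP-D3(BJ)/def2-SVP and 11.3 kcal/mol at B3LYP-D3(BJ)/def2-TZVP, a shift of -2.9 kcal/mol. For this class (261 counted steps), the median shift is -2.9 kcal/mol and eight of ten fall between -3.2 kcal/mol and -2.2 kcal/mol; among those counted, this step lies inside that span. Given a further step of the class, the class's rule gives its reaction energy at B3LYP-D3(BJ)/def2-TZVP as the one at B3LYP-D3(BJ)/def2-SVP less 2.9 kcal/mol, give or take 0.7 kcal/mol, that span's farthest reach from its median; the margin is on the shift between the two levels alone, not on how accurate either level is. On this step 14.2 kcal/mol less 2.9 kcal/mol gives 11.3 kcal/mol, which is the value computed at B3LYP-D3(BJ)/def2-TZVP to the tenth. With the geometries unchanged, a better level, ωB97M-V/def2-TZVP, gives this step a reaction energy of +21.7 kcal/mol.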